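`CC(C)/[CH:9]=[S+:4]/[O-:6].C/[CH:5]=[CH:7]/C>>CC(C)[C@@H:9]1[S:4][O:6][C@H:7](C)[C@H:5]1C`

`CC(C)/[CH:9]=[S+:4]/[O-:6].C/[CH:5]=[CH:7]/c1ccco1>>CC(C)[C@@H:9]1[S:4][O:6][C@H:7](c2ccco2)[C@H:5]1C`

As drawn, from left to right, either reaction is a 1,3-dipolar cycloaddition of a sulfine (a thiocarbonyl oxide) to an alkene.

One change between the two: the methyl member has a methyl group on C7 of the alkene, and the 2-furyl member has a 2-furyl group there. Everything else in the drawings is identical. Dipole first, same in both: a sulfine, with C9 carrying an isopropyl group and one hydrogen and double-bonded to S4. S4 holds the formal plus charge; O6, singly bound to S4, holds the formal minus. The alkene is trans, with a methyl group on C5 in both members. In the 2-furyl member, the ring is joined to C7 through its carbon next to the ring oxygen. Two bonds form: C9-C5 and O6-C7. No bond is drawn as breaking outright, but C9-S4 drops to a single bond and so does C5-C7. Note the position: the changed group sits directly on C7, an atom that gains a new bond, to O6. Each product is a saturated five-membered ring running S4, O6, C7, C5, C9, with no formal charges left, and every substituent stays on its carbon.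

The barriers are given in electronic energy, in the gas phase; at 1.0 kcal/mol or less a gap counts as too close to call; the geometries come from B3LYP-D3(BJ)/def2-SVP for both levels; either member's barrier starts from the separated molecules.

At B3LYP/def2-SVP, the methyl member has a barrier of 19.2 kcal/mol and the 2-furyl member one of 16.8 kcal/mol; between the two lies a gap of 2.4 kcal/mol, the 2-furyl member being the lower.

At B3LYP-D3(BJ)/def2-SVP the calculation gives 8.7 kcal/mol for the methyl member and 3.9 kcal/mol for the 2-furyl member; the 2-furyl member's is the lower by 4.8 kcal/mol.

Set against B3LYP/def2-SVP, B3LYP-D3(BJ)/def2-SVP moves the methyl member's barrier by -10.5 kcal/mol and the 2-furyl member's by -12.9 kcal/mol; the gap, the 2-furyl member's barrier less the methyl member's, goes from -2.4 kcal/mol to -4.8 kcal/mol: a move of 2.4 kcal/mol.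

Taking the counted pairs of the class together, 436 pairs of 356 reactions, by size, the median move is 10.2 kcal/mol for a barrier and 0.6 kcal/mol for a gap, and eight gaps of ten move by 1.1 kcal/mol or less; 280 of the pairs have a gap that is called at B3LYP/def2-SVP: at B3LYP-D3(BJ)/def2-SVP the order is kept in 250 of these, turned round in none and too close to call in 30; this pair is one of those counted.

Should a further pair of this class come up, the gap at B3LYP/def2-SVP carries over to B3LYP-D3(BJ)/def2-SVP as it is, within 1.1 kcal/mol in eight cases of ten; against a gap's 0.6 kcal/mol, a barrier's own median move is 10.2 kcal/mol: twice as much or more; none of these numbers says how accurate either level is.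

Here the gap moves by 2.4 kcal/mol, which is beyond the allowance of 1.1 kcal/mol; the 2-furyl member has the lower barrier at B3LYP/def2-SVP and at B3LYP-D3(BJ)/def2-SVP alike: the order holds.

How often such an estimate holds was counted on some computed cases of the class; for further cases it may hold less often.

Oxidised sulfur needs a larger basis than def2-SVP. On the same geometries the more reliable ωB97M-V/def2-TZVP gives barriers of 19.2 kcal/mol for the methyl member and 15.0 kcal/mol for the 2-furyl member.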